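`CC[CH:4]=[C:2]=O.CC(C)C=[C:1]=[O:6]`

Two new bonds to make, C4-C1 and C2-O6, and two double bonds to reduce: C4-C2 and C1-O6 each drop to a single bond. As drawn, no bond breaks outright and no hydrogen moves. The whole reaction, with labels on the reacting atoms: `CC[CH:4]=[C:2]=O.CC(C)C=[C:1]=[O:6]>>CC[C@H:4]1[C:2](=O)[O:6]/[C:1]1=C\C(C)C`.

Note to self: keep track of which ketene supplies which atoms. The ketene `CC[CH:4]=[C:2]=O` is ethylketene. Its C4 is the terminal carbon of the ketene chain and carries one hydrogen and the ethyl group. Its C2 is the central carbon, double-bonded to C4 on one side and to an unlabelled oxygen on the other.

The partner `CC(C)C=[C:1]=[O:6]` is isopropylketene, and here the labels sit differently. C1 is the central carbon and O6 is its oxygen. The terminal carbon carries one hydrogen and the isopropyl group; it stays unlabelled and takes on no new bond partner. So ethylketene reacts across its carbon-carbon double bond and isopropylketene across its carbon-oxygen double bond.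

The product is `CC[C@H:4]1[C:2](=O)[O:6]/[C:1]1=C\C(C)C`. It has one four-membered ring, made of three carbons and one oxygen. Going round the ring: C4, C2, O6, C1, and back to C4. C4 is now a saturated ring carbon and a stereocentre as drawn, still holding its hydrogen and the ethyl group. C2 is the ring carbonyl carbon, still holding the oxygen it had in ethylketene. O6 is the ring oxygen. C1 keeps its double bond to the unlabelled carbon, which now stands outside the ring. That outer carbon still carries its hydrogen and the isopropyl group, so the isopropyl group sits one atom away from the ring, and the ethyl group sits directly on it.

A card of this reaction's class is counted over 35 reactions that we have computed ourselves, each with a path that joins its two ends; each is, as drawn, a [2+2] cycloaddition of two ketenes to a 4-alkylidene beta-lactone (the diketene type); all of them pair two monosubstituted ketenes, have an acceptor group, an alkyl group or a group bound through O, N, S or Se as their varied group, and have 11 to 14 non-hydrogen atoms in all. Energies are electronic energies at ωB97M-V/def2-TZVP//B3LYP-D3(BJ)/def2-SVP in the gas phase; a barrier counts from the separated molecules. The card's median barrier is 18.5 kcal/mol, and eight of ten of its barriers lie between 11.2 kcal/mol and 25.5 kcal/mol. Tried on its own members, each left out in turn, the median of the others misses the calculated barrier by 4.8 kcal/mol on the mean; 26% of these estimates lie within two kcal/mol. Made without this reaction, the estimate is 18.9 kcal/mol. Calculated, the barrier is 17.9 kcal/mol. Against the card's middle eight tenths this barrier lies inside the span. The estimate came out 1.0 kcal/mol too high, a miss smaller than the card's mean error of 4.8 kcal/mol. At the saddle point, for C4-C1 eight of ten of the card's reactions have 1.63 Å to 1.89 Å, the card estimates 1.72 Å, and the calculation gives 1.69 Å; for C2-O6 eight of ten of the card's reactions have 2.35 Å to 2.48 Å, the card estimates 2.41 Å, and the calculation gives 2.44 Å. By how far its bonds have changed, this is a central transition state.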